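`Fc1cccc(S[C:6]([O:1][CH2:7][CH:8]=[CH2:4])=[S:9])c1`

How far have the breaking O1-C7 bond and the forming S9-C4 bond each travelled at the saddle point of this rearrangement, and how high does that saddle point stand?

The step as drawn is `Fc1cccc(S[C:6]([O:1][CH2:7][CH:8]=[CH2:4])=[S:9])c1>>Fc1cccc(S[C:6](=[O:1])[S:9][CH2:4][CH:8]=[CH2:7])c1`.

The step drawn here, read from left to right, is a concerted [3,3] rearrangement of an O-allylic thiono compound to the S-allylic thiolo compound.

On the left, C6 carries the doubly bonded sulfur S9, the oxygen O1 and a second sulfur that bears the fluorinated benzene ring. The allyl chain runs from O1 through C7 and C8 to the terminal carbon C4. On the right, S9 holds C4, and O1 is doubly bonded to C6. So O1-C7 breaks and S9-C4 forms, while C6-O1 and C7-C8 rise to double bonds, and S9-C6 and C8-C4 drop to single bonds. The fluorine and the second sulfur stand outside the atoms that change their bonding partners. At the transition state the reacting atoms form a ring of six atoms, in a boat.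

Which of the two bonds has come further there, and where does that point lie between reactant and product? Bond orders are Wiberg bond orders in the IAO basis and charges are IAO charges, at B3LYP-D3(BJ)/def2-SVP. The optimised saddle point has S9-C4 at 2.59 Å and O1-C7 at 1.90 Å at the transition state. The carbon-oxygen bond starts with O1-C7 at 1.45 Å at the reactant end of the path. The new carbon-sulfur bond ends with S9-C4 at 1.85 Å at the product end of the path. In bond orders, the saddle point has an S9-C4 bond order of 0.29 at the transition state and an O1-C7 bond order of 0.42. In the calculation, S9-C4 has covered 30% of the way to its product bond order, and O1-C7 has covered 52% of the way to its product bond order. Put directly, at the transition state, S9-C4 is less advanced than O1-C7. On average the two forming and breaking bonds stand at 41% of their change in bond order at the transition state, and the step has a synchronicity of 0.74 at the transition state. Along the path, the saddle point is central, and the path has a single stage.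

Does charge gather on the oxygen as it parts from C7? The calculation has O1 with a charge of -0.30 e at the reactant end of the path and O1 with a charge of -0.37 e at the transition state.

How high is the climb? The setting, unless another is named: electronic energy, ωB97M-V/def2-TZVP//B3LYP-D3(BJ)/def2-SVP, the gas phase; a barrier is measured from the reactant at its lowest located minimum. The climb comes out as a barrier in electronic energy above the reactant at its lowest located minimum at ωB97M-V/def2-TZVP//B3LYP-D3(BJ)/def2-SVP in the gas phase that comes to 31.5 kcal/mol. What does a continuum medium do to it? Going from the gas phase to the SMD (solvation model based on density) continuum model of acetonitrile at B3LYP-D3(BJ)/def2-SVP, in electronic energy, lowers the barrier, counted from the reactant at its lowest located minimum, by 1.8 kcal/mol.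

Where does the step end? Its end point comes with a reaction energy in electronic energy between the reactant and the product, each at its lowest located minimum at ωB97M-V/def2-TZVP//B3LYP-D3(BJ)/def2-SVP in the gas phase that comes to -13.6 kcal/mol.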